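What does replacing the dimethylcarbamoyl group of the aldehyde partner with a 3-pyridyl group do to the barrier and the transition state of its ring-forming addition to a diene?

Both reactions use the same diene, `C=CC(=C)C=O`, and the same reacting atoms, as in the dimethylcarbamoyl member: `O=C[C:9]([CH:4]=[CH2:6])=[CH2:2].CN(C)C(=O)C[CH:3]=[O:1]>>CN(C)C(=O)C[C@@H:3]1[CH2:6][CH:4]=[C:9](C=O)[CH2:2][O:1]1`. The aldehyde carbon C3 bonds to the methylene end C6, and the aldehyde oxygen O1 bonds to the other methylene end C2. Two bonds form, C6-C3 and C2-O1, and the product ring has six members: O1, C2, C9, C4, C6 and C3. In the same step C3-O1, C9-C2 and C6-C4 each drop to a single bond, and C4-C9 rises to a double bond. The formyl group stays on C9 in both reactions.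

What differs is one group on the aldehyde: `CN(C)C(=O)C[CH:3]=[O:1]` carries the dimethylcarbamoyl group and `[O:1]=[CH:3]Cc1cccnc1` the 3-pyridyl group. In each, the group stands on the methylene carbon bonded to C3. It sits on none of the atoms that gain or lose a bond, and one carbon separates it from C3. Does this exchange alter the barrier, and in which direction? What happens at the transition state?

Unless something else is named, barriers are counted from the separated molecules and given in electronic energy, in the gas phase, at ωB97M-V/def2-TZVP//B3LYP-D3(BJ)/def2-SVP. In the calculation, going from the dimethylcarbamoyl member to the 3-pyridyl member lowers the barrier in electronic energy above the separated molecules at ωB97M-V/def2-TZVP//B3LYP-D3(BJ)/def2-SVP in the gas phase by 1.7 kcal/mol, from 21.1 kcal/mol to 19.4 kcal/mol.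

The transition states come next. In each member the reacting atoms form a ring of six atoms, endo. C3 is the reacting atom nearest the exchanged group. The bond to ask about is C6-C3, then C2-O1. By bond order is meant the Wiberg bond order in the IAO basis, by charge the IAO charge, at B3LYP-D3(BJ)/def2-SVP. How far have these two bonds come, what charge do C6, C2, C3 and O1 carry, and how evenly do the bonds change? The two members are about the same in the mean share of their change in bond order that the two forming bonds have made, the charge on C6, the charge on C2, the charge on C3, the charge on O1 and the synchronicity, all at the transition state. Where on the path does each saddle point stand? The transition state is central in both members.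

Where does each step end? The products are `CN(C)C(=O)C[C@@H:3]1[CH2:6][CH:4]=[C:9](C=O)[CH2:2][O:1]1` and `O=C[C:9]1=[CH:4][CH2:6][C@H:3](Cc2cccnc2)[O:1][CH2:2]1`, each with the formyl group on C9 and the side chain on C3. For these two products, the reaction energy in electronic energy between the separate, relaxed molecules of the two sides at ωB97M-V/def2-TZVP//B3LYP-D3(BJ)/def2-SVP in the gas phase for the dimethylcarbamoyl member, -33.2 kcal/mol, and that for the 3-pyridyl member, -32.8 kcal/mol, are about the same.

A final question is how far the barrier difference depends on the level of theory. The barrier in electronic energy above the separated molecules at B3LYP-D3(BJ)/def2-SVP in the gas phase for the dimethylcarbamoyl member, 15.9 kcal/mol, is higher than that for the 3-pyridyl member, 12.4 kcal/mol.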